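`CC(C)(C)[C@@H:1]1[CH:3]=[CH:8][CH2:7][N:6]=[N:5]1>>CC(C)(C)/[CH:1]=[CH:3]/[CH:8]=[CH2:7].[N:6]#[N:5]`

`c1cc([C@H:1]2[CH:3]=[CH:8][CH2:7][N:6]=[N:5]2)co1>>c1cc(/[CH:1]=[CH:3]/[CH:8]=[CH2:7])co1.[N:5]#[N:6]`

The two reactions drawn here belong to one class: read from left to right, each is a retro-Diels-Alder loss of dinitrogen from a 3,6-dihydropyridazine to a diene.

Both reactions start from the same ring and break the same two bonds. Each starting molecule is a six-membered ring holding one nitrogen-nitrogen double bond and one carbon-carbon double bond. Going round the ring from the substituted carbon, the atoms are C1, C3, C8, C7, N6 and N5, and N5 closes back onto C1. The double bonds lie between C3 and C8 and between N5 and N6. The bonds that break are C1-N5 and C7-N6, one on each side of the nitrogen pair. C3-C8 drops to a single bond. C1-C3 rises to a double bond. C8-C7 rises to a double bond. N6-N5 rises to a triple bond.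

The one change between the two reactions is the group on C1, a carbon whose bond to nitrogen breaks. In the tert-butyl member, C1 carries a tert-butyl group. In the 3-furyl member, C1 carries a 3-furyl group, a five-membered ring containing oxygen and attached through a ring carbon. C7 carries two hydrogens in both.

Each reaction gives two products: dinitrogen, made of N5 and N6, and an open-chain diene running C1, C3, C8, C7, with the group on C1 and a methylene end at C7.

Both members' barriers are counted from the reactant at its lowest located minimum; the kind of energy and the level stay the same throughout: electronic energy, at B3LYP-D3(BJ)/def2-SVP; the geometries come from the gas phase for both media; no lower barrier is named where the two lie within 1.0 kcal/mol.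

In the gas phase, the tert-butyl member has a barrier of 9.0 kcal/mol and the 3-furyl member one of 5.8 kcal/mol: the 3-furyl member has the lower barrier, by 3.2 kcal/mol.

For the tert-butyl member the barrier in a conductor-like polarizable continuum model of toluene is 9.9 kcal/mol, for the 3-furyl member it is 6.3 kcal/mol; the 3-furyl member's is the lower by 3.6 kcal/mol.

Set against the gas phase, the conductor-like model of toluene moves the tert-butyl member's barrier by +0.9 kcal/mol and the 3-furyl member's by +0.5 kcal/mol: the gap (the 3-furyl member's barrier less the tert-butyl member's) goes from -3.2 kcal/mol to -3.6 kcal/mol and so moves by 0.4 kcal/mol.

Taking the counted pairs of the class together, 315 pairs of 253 reactions, the sizes of the moves have these medians: 1.1 kcal/mol for a barrier, 0.2 kcal/mol for a gap; for eight of ten gaps the move is 0.4 kcal/mol or less; the order that is called in the gas phase, in 144 pairs, stands in the conductor-like model of toluene in 127, is turned round in none and is too close to call in 17; this pair is one of those counted.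

As for a further pair of this class, the gap in the conductor-like model of toluene is usually found within 0.4 kcal/mol of the gap in the gas phase; a barrier by itself moves by 1.1 kcal/mol in the median, at least twice as far as a gap (0.2 kcal/mol); the 0.4 kcal/mol comes from the spread of the gaps' moves and says nothing of the error of the continuum model.

For this pair the gap's move is 0.4 kcal/mol: within the 0.4 kcal/mol that covers eight cases of ten; and the order stands: the lower barrier is the 3-furyl member's in the gas phase and in the conductor-like model of toluene.

How often such an estimate holds was counted on some computed cases of the class; for further cases it may hold less often.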